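Here is the step as drawn: `CC(=O)N[C:9](=[CH2:8])[CH2:1][CH2:7][C:6](NC(C)=O)=[CH2:3]>>CC(=O)N[C:9]([CH2:8][CH2:3][C:6](NC(C)=O)=[CH2:7])=[CH2:1]`. Two acetamido groups sit on the reacting chain, one on C9 and one on C6. C8 is the methylene end joined to C9 by a double bond, and C3 is the methylene end joined to C6 by a double bond. C1 and C7 are the two methylene carbons of the chain between C9 and C6.

Which bonds change? C8-C3 forms and C1-C7 breaks. C9-C1 and C7-C6 each rise to a double bond, while C8-C9 and C6-C3 each drop to a single bond.

As drawn, from left to right, this step is a Cope rearrangement.

The molecules on the two sides of this step are the same, though atoms have changed places: the step is degenerate.

From these structures alone, what should the path look like? The forecaster reasoned that one compound at both ends would give a profile symmetric about its midpoint, and that the transition state would sit centrally. It argued that the two bond changes would be mirror images of each other, so that neither could lead. The forecaster expected a concerted shift of six electrons through a cyclic array, with a single saddle in one stage. The two bonds should therefore change together.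

How high should the saddle be? The forecaster reasoned that nitrogen lone pairs on C9 and C6 would stabilize partial radical or charge character at those carbons. The forecaster judged that the boat arrangement would lie above the corresponding chair. It concluded that the barrier should be that of the parent boat less a small allowance for the two groups.

Unless something else is named, barriers are counted from the minimum at the reactant end of the path and given in electronic energy, in the gas phase, at B3LYP-D3(BJ)/def2-SVP. By bond order is meant the Wiberg bond order in the IAO basis, by charge the IAO charge.

How far apart stand C8 and C3, and how long is C1-C7, on the way up? Once 3% of the stretch of the path in which the bonds change lies behind, the electronic energy at B3LYP-D3(BJ)/def2-SVP in the gas phase has come to 18.5 kcal/mol above the minimum at the reactant end of the path; C8-C3 measures 2.56 Å (bond order 0.05), C1-C7 measures 1.63 Å (0.92).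

At the transition state the reacting atoms form a ring of six atoms, and the shape is a boat: the six lie roughly as in the boat form of cyclohexane, not as in its chair form.

Where on the path does this saddle lie? The transition state comes at 50% of the stretch of the path in which the bonds change. The blind forecast that the transition state would be central holds: judged by how far the bond changes have come at the transition state, 50% on average (under 40% early, over 60% late), the transition state is central; the per cent of the stretch says where it lies on the way, which is another measure.

How high is the saddle? The calculation puts it at a barrier of 44.2 kcal/mol in electronic energy above the minimum at the reactant end of the path at ωB97M-V/def2-TZVP//B3LYP-D3(BJ)/def2-SVP in the gas phase. Beside it stands a barrier of 39.0 kcal/mol in electronic energy above the minimum at the reactant end of the path at B3LYP-D3(BJ)/def2-SVP in the gas phase. The blind forecast of 34.0 kcal/mol for the barrier in electronic energy above the minimum at the reactant end of the path at B3LYP-D3(BJ)/def2-SVP in the gas phase came out 5.0 kcal/mol too low.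

Now the two bonds by their labels. C8-C3 has made half of its change by 51% of the stretch of the path in which the bonds change, and C1-C7 has made half of its change by 49% of that stretch. At the transition state, C1-C7 and C8-C3 are about equally far along. The blind forecast that the two bonds would change together along the path is left without a verdict here.

What form does the path take as a whole? The forecast that the path would run in one stage holds: along the path the bonds change in one stage.

How do C8-C3 and C1-C7 stand on the other side of the saddle? Once 76% of the stretch of the path in which the bonds change lies behind, the electronic energy at B3LYP-D3(BJ)/def2-SVP in the gas phase has come to 29.3 kcal/mol above the minimum at the reactant end of the path; C8-C3 measures 1.82 Å (bond order 0.81), C1-C7 measures 2.35 Å (0.16).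

The point at 76% of that stretch is not the path's end: its energy stands 29.3 kcal/mol above the minimum at the product end of the path.

The step has a 0.0 kcal/mol reaction energy in electronic energy between the minima at the two ends of the path at B3LYP-D3(BJ)/def2-SVP in the gas phase.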